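The bonds to be made and broken, named by their atom labels: which are they in `C[N+:4](C)([O-:9])[CH2:6][C:8]#[C:5]c1ccc(F)cc1>>C[N:4](C)[O:9][C:5](c1ccc(F)cc1)=[C:8]=[CH2:6]`?

The step drawn here, read from left to right, is a [2,3] shift of propargylamine N-oxides to O-allenyl hydroxylamines.

C5-O9 is the new bond, and C6-N4 is the bond that breaks. The reactant is a neutral molecule with two formal charges. N4 is positive and carries two methyl groups, O9 and the methylene carbon C6; O9 is negative. C6 is joined to C8, and C8 is joined to C5 by a triple bond. C5 bears a para-fluorophenyl ring, with the fluorine on the ring carbon opposite the one joined to C5.

The product has no formal charges. Its N4 carries the two methyl groups and a single bond to O9, and O9 is bonded to C5. C5-C8 is a double bond here, where the reactant has a triple bond. C8-C6 is also a double bond, where the reactant has a single bond. These two double bonds make up the allene: C6 is a terminal methylene carbon, C8 bears no substituent, and C5 carries O9 and the para-fluorophenyl ring.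

Barriers are heights above the reactant at its lowest located minimum; nothing was optimised in a solvent model: the gas-phase geometries are kept, and the energy in such a model is computed on them as they are; barriers are told in electronic energy, at B3LYP-D3(BJ)/def2-SVP.

This step has a barrier of 12.7 kcal/mol in the gas phase and one of 15.3 kcal/mol in a conductor-like polarizable continuum model of toluene, and the shift is +2.6 kcal/mol.

Across the 36 steps counted in this class, the shifts centre on a median of +1.6 kcal/mol, with eight of ten inside +1.1 kcal/mol to +2.5 kcal/mol; this step is one of the counted; it lies above that span.

When a further step of the class is taken up, the barrier in the gas phase plus 1.6 kcal/mol serves as the estimate of the one in the conductor-like model of toluene, the margin being 0.9 kcal/mol, the span's greatest distance from the median; no error of a continuum model is in that margin, only the spread of the shift; more than half of the median shift is margin here (0.9 kcal/mol of 1.6 kcal/mol): the direction carries to a further step, the size much less so.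

Taking this step as the case, 12.7 kcal/mol plus 1.6 kcal/mol is 14.3 kcal/mol; computed in the conductor-like model of toluene, the barrier is 15.3 kcal/mol, so that 1.0 kcal/mol lies between the two, outside the margin; had nothing been added, 2.6 kcal/mol would lie between the two. This step's gas-phase barrier is better taken from ωB97M-V/def2-TZVP, which on the same geometries gives 22.6 kcal/mol.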